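`N#CC[C:7]1=[C:3](C(F)(F)F)[CH2:8][O:5][C:2](=O)[CH2:1]1>>N#CC[C:7]([C:3](C(F)(F)F)=[CH2:8])=[CH2:1].O=[C:2]=[O:5]`

`C[C:7]1=[C:3](C(F)(F)F)[CH2:8][O:5][C:2](=O)[CH2:1]1>>C[C:7]([C:3](C(F)(F)F)=[CH2:8])=[CH2:1].O=[C:2]=[O:5]`

Each of the two reactions drawn here, read from left to right, is a retro-hetero-Diels-Alder loss of carbon dioxide from a 3,6-dihydro-2-pyranone to a diene.

Both reactions start from the same ring of six atoms: C1, C2, O5, C8, C3 and C7. C2 is the ester carbon, which carries the carbonyl oxygen and is bonded to the ring oxygen O5 and to the methylene carbon C1. O5 is bonded to the methylene carbon C8, C8 to C3, and C3, which bears a trifluoromethyl group, is double-bonded to C7. C7 is bonded to C1. In each reaction, C1-C2 and C8-O5 break. Neither reaction joins atoms that were apart. C1-C7 rises to a double bond, C3-C8 rises to a double bond, O5-C2 rises to a double bond, and C7-C3 drops to a single bond. The one group that is changed stands on C7: the cyanomethyl member has a methylene bearing a cyano group there, and the methyl member has a methyl group. Neither breaking bond ends on C7, which stands next to C1, one end of C1-C2. Each member gives carbon dioxide, made up of C2, O5 and the carbonyl oxygen. The other product is a diene with the chain C1, C7, C3, C8, which has the trifluoromethyl group on C3 and the varied group on C7.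

Every barrier below is an electronic energy in the gas phase; no structure is optimised anew for either level: the geometries are those of B3LYP-D3(BJ)/def2-SVP; which barrier is the lower is said only for gaps over 1.0 kcal/mol; either member's barrier starts from the reactant at its lowest located minimum. At B3LYP-D3(BJ)/def2-SVP one finds a barrier of 40.3 kcal/mol for the cyanomethyl member and of 39.2 kcal/mol for the methyl member; between the two lies a gap of 1.1 kcal/mol, the methyl member being the lower. The cyanomethyl member's barrier stands at 37.8 kcal/mol and the methyl member's at 36.3 kcal/mol at B3LYP-D3(BJ)/def2-TZVP: the two lie 1.5 kcal/mol apart, and the methyl member has the lower barrier. With the change of level the cyanomethyl member's barrier moves by -2.5 kcal/mol and the methyl member's by -2.9 kcal/mol; with its sign, as the methyl member's barrier less the cyanomethyl member's, the gap reads -1.1 kcal/mol and then -1.5 kcal/mol: a move of 0.4 kcal/mol. Among 387 counted pairs that 306 reactions of the class form, a barrier's move has a median size of 3.0 kcal/mol, a gap's move one of 0.4 kcal/mol, and eight of ten gaps move by no more than 0.8 kcal/mol; 267 of the pairs have a gap that is called at B3LYP-D3(BJ)/def2-SVP: at B3LYP-D3(BJ)/def2-TZVP the order is kept in 244 of these, turned round in none and too close to call in 23; this pair is one of those counted. Where a further pair of the class comes in, take the gap at B3LYP-D3(BJ)/def2-SVP as the estimate of the gap at B3LYP-D3(BJ)/def2-TZVP, usually to within 0.8 kcal/mol; the barriers themselves move at least twice as far: 3.0 kcal/mol in the median against 0.4 kcal/mol; what is counted is how the change of level carries through a pair, not the error of either level. Worked on this pair: a move of 0.4 kcal/mol, within the 0.8 kcal/mol that eight of ten keep; the methyl member has the lower barrier at B3LYP-D3(BJ)/def2-SVP and at B3LYP-D3(BJ)/def2-TZVP alike: the order holds.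

How often such an estimate holds was counted on some computed cases of the class; for further cases it may hold less often.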